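In the structures as drawn, `O=[c:8]1[o:7][c:5](-c2cccc(-c3ccncc3)c2)[n:6][s:4]1>>O=[C:8]=[O:7].c1cc(-c2ccncc2)cc([C:5]#[N+:6][S-:4])c1`, the reactant has a five-membered ring made of S4, C8, O7, C5 and N6, with S4 bonded to N6. Each ring atom can be placed by its neighbours. C8 lies between S4 and O7 and carries an exocyclic carbonyl oxygen. C5 lies between O7 and N6 and carries a phenyl ring. That phenyl ring bears, meta to C5, a pyridine ring, joined through the carbon opposite the pyridine nitrogen. N6 and S4 carry no substituent, and no atom of the reactant is drawn with a formal charge. The step drawn here, read from left to right, is a loss of carbon dioxide from a 1,3,4-oxathiazol-2-one to a nitrile sulfide.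

Two bonds of the ring break, C5-O7 and S4-C8. These are the two bonds that tie the C8 and O7 unit to the remaining ring atoms, so the ring opens at two places and two molecules result. One of them is carbon dioxide: C8 keeps its exocyclic oxygen, C8-O7 rises to a double bond, and C8 now bears two oxygens and nothing else. In the other molecule, the bond between nitrogen and sulfur stays in place, and C5-N6 is drawn as a triple bond. C5 now bears the aryl group and N6, an open chain running from the aryl group through C5 and N6 to S4, which is now terminal. N6 bears a formal positive charge and S4 a formal negative charge. The phenyl and pyridine rings are drawn alike on both sides.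

Electronic energies in the gas phase, barriers from the reactant at its lowest located minimum; both levels on geometries from B3LYP-D3(BJ)/def2-SVP. The barrier of this step: 40.8 kcal/mol at M06-2X/def2-TZVP; 41.9 kcal/mol at ωB97M-V/def2-TZVP; the move, +1.1 kcal/mol. The class's own record, 170 steps computed alike: a median move of +1.1 kcal/mol, eight of ten from +0.7 kcal/mol to +1.2 kcal/mol: this step lies inside that span. For a next step of this class computed alike: add the class's median to the barrier at M06-2X/def2-TZVP and allow for 0.4 kcal/mol: in eight of ten or more of these steps the sum lay that near the barrier at ωB97M-V/def2-TZVP. On this step itself 40.8 kcal/mol with the median added gives 41.9 kcal/mol, 0.0 kcal/mol from the 41.9 kcal/mol at ωB97M-V/def2-TZVP: within that allowance; with nothing added the two barriers lie 1.1 kcal/mol apart; this step is itself among the 170 steps counted.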